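Methylthio member: `CCC[C:4]#[N+:5][S-:8].CS[CH:1]=[CH2:7]>>CCC[C:4]1=[N:5][S:8][CH2:7][C@@H:1]1SC`. 3-furyl member: `CCC[C:4]#[N+:5][S-:8].c1cc([CH:1]=[CH2:7])co1>>CCC[C:4]1=[N:5][S:8][CH2:7][C@@H:1]1c1ccoc1`. Read from left to right, both reactions drawn here are of one class: each is a 1,3-dipolar cycloaddition of a nitrile sulfide to an alkene.

Same in both: the nitrile sulfide, with a propyl chain on C4, then N5, then S8, drawn with a positive charge on N5 and a negative one on S8. Also the same: the alkene's two reacting carbons, a methylene end, C7, and a substituted end, C1, which carries one hydrogen. Two bonds form, C4-C1 and S8-C7, and no bond breaks as drawn. C1-C7 drops to a single bond. C4-N5 is drawn triple in the nitrile sulfide and double in the product. The drawn charges on N5 and S8 are gone in the product.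

One thing differs: the group on C1. In the methylthio member, that group is a sulfur carrying a methyl, attached to C1 through the sulfur. In the 3-furyl member, it is a furan ring, five-membered with one oxygen, attached to C1 through a ring carbon. Either way, the group sits directly on C1, an atom that gains a bond, and next to C7.

Each product is a five-membered ring running C4, N5, S8, C7, C1, with the propyl chain still on C4 and the member's group on C1, a stereocentre drawn in one configuration.

Every barrier below is computed at B3LYP-D3(BJ)/def2-SVP in the gas phase; at 1.0 kcal/mol or less a gap counts as too close to call; each structure is optimised at B3LYP-D3(BJ)/def2-SVP, and the harmonic frequencies are computed on it at the same level; the zero of both barriers is the separated molecules; for the free energies every molecule counts as an ideal gas at 1 atm and 298.15 K; from two separated molecules a barrier in free energy also counts the free motion that is lost when the two move as one at the saddle point, which the electronic energy leaves out. For the methylthio member the barrier in electronic energy is 5.6 kcal/mol, for the 3-furyl member it is 2.3 kcal/mol, a gap of 3.3 kcal/mol with the 3-furyl member as the lower. In free energy one finds a barrier of 19.1 kcal/mol for the methylthio member and of 17.1 kcal/mol for the 3-furyl member: the 3-furyl member has the lower barrier, by 2.0 kcal/mol. The change from electronic energy to free energy moves the methylthio member's barrier by +13.5 kcal/mol and the 3-furyl member's by +14.8 kcal/mol; the gap between the two, counted as the 3-furyl member's barrier less the methylthio member's, changes from -3.3 kcal/mol to -2.0 kcal/mol, by 1.3 kcal/mol. Over 529 counted pairs, made of 374 reactions of this class, the sizes of the moves have these medians: 13.0 kcal/mol for a barrier, 0.4 kcal/mol for a gap; for eight of ten gaps the move is 1.0 kcal/mol or less; of the 285 pairs with a called gap in electronic energy the order is the same in free energy for 230, the other way round for 1 and too close to call for 54; this pair is among those counted. When a further pair of the class is taken up, the estimate of the gap in free energy is the gap in electronic energy, to within 1.0 kcal/mol in eight cases of ten; a single barrier is another matter: its median move, 13.0 kcal/mol, is at least twice the gap's, 0.4 kcal/mol; these numbers are on the change of the kind of energy alone, not on how true the harmonic treatment is. With 1.3 kcal/mol, the move of this pair's gap lies beyond the allowance of 1.0 kcal/mol; and the order stands: the lower barrier is the 3-furyl member's in electronic energy and in free energy.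

How often such an estimate holds was counted on some computed cases of the class; for further cases it may hold less often.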